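Student: When somebody quotes "the barrier" for this cycloaddition, which number do they mean?

Tutor: Look at the structures before any number. The dipole `[CH:6]#[N+:3][O-:4]` carries only a hydrogen on C6, and O4 is its other end. In the alkene `CC(C)(C)/[CH:2]=[CH:9]/[N+](=O)[O-]`, C2 bears the tert-butyl group and C9 bears the nitro group. In the product `CC(C)(C)[C@@H:2]1[O:4][N:3]=[CH:6][C@H:9]1[N+](=O)[O-]` a ring of five atoms has closed: C6-C9 forms and O4-C2 forms, while C9-C2 drops to a single bond and C6-N3 drops to a double bond.

A forecaster who saw only these structures reasoned as follows. The forecaster thought that a nitrile oxide adding to a plain alkene has no great climb. It reasoned that the nitro group should ease the climb through an improved orbital match, while the tert-butyl group would make it somewhat harder again. For the reaction energy, the forecaster argued that two pi bonds would be traded for two sigma bonds, so that much energy should be released. It expected part of this to be paid back by the lost conjugation of alkene and nitro group and by closing the ring.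

Now a convention is needed: energies are given in electronic energy at ωB97M-V/def2-TZVP//B3LYP-D3(BJ)/def2-SVP in the gas phase, unless something else is named, and a barrier is counted from the separated molecules. For the saddle point the calculation finds a barrier of 12.9 kcal/mol in electronic energy above the separated molecules at ωB97M-V/def2-TZVP//B3LYP-D3(BJ)/def2-SVP in the gas phase. On the height of the climb, the blind forecast of 9.0 kcal/mol for the barrier in electronic energy above the separated molecules at ωB97M-V/def2-TZVP//B3LYP-D3(BJ)/def2-SVP in the gas phase was 3.9 kcal/mol too low. The product side comes out with a -48.2 kcal/mol reaction energy in electronic energy between the separate, relaxed molecules of the two sides at ωB97M-V/def2-TZVP//B3LYP-D3(BJ)/def2-SVP in the gas phase. The blind forecast of -42.0 kcal/mol for the reaction energy in electronic energy between the separate, relaxed molecules of the two sides at ωB97M-V/def2-TZVP//B3LYP-D3(BJ)/def2-SVP in the gas phase was 6.2 kcal/mol too high.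

The same saddle point can be quoted in other kinds of energy. Take the vibrations in, and going from electronic energy to electronic energy with zero-point energy at B3LYP-D3(BJ)/def2-SVP in the gas phase raises the barrier, counted from the separated molecules, by 1.3 kcal/mol. One step on, going from electronic energy to enthalpy at B3LYP-D3(BJ)/def2-SVP in the gas phase moves the barrier, counted from the separated molecules, by 0.3 kcal/mol, which counts as about the same. The free energy is a different matter: going from electronic energy to free energy (harmonic, 1 atm) at B3LYP-D3(BJ)/def2-SVP in the gas phase raises the barrier, counted from the separated molecules, by 12.8 kcal/mol. That gives a barrier of 25.7 kcal/mol in free energy (harmonic, 1 atm) above the separated molecules at ωB97M-V/def2-TZVP//B3LYP-D3(BJ)/def2-SVP in the gas phase.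

Soft vibrations can be handled another way. After Grimme, the entropy of each vibration lies between that of a harmonic oscillator and that of a free rotor, closer to the rotor the softer the vibration is, while zero-point energy and enthalpy stay harmonic. With this treatment one obtains a barrier of 26.0 kcal/mol in free energy (low modes after Grimme, 1 atm) above the separated molecules at ωB97M-V/def2-TZVP//B3LYP-D3(BJ)/def2-SVP in the gas phase. Changing the standard state as well leaves a barrier of 24.1 kcal/mol in free energy (low modes after Grimme, 1 M) above the separated molecules at ωB97M-V/def2-TZVP//B3LYP-D3(BJ)/def2-SVP in the gas phase.

Finally, keep the geometries and change the level: the barrier in electronic energy above the separated molecules in the gas phase, always with the saddle point and the minima on both sides as optimised at B3LYP-D3(BJ)/def2-SVP, comes to 8.6 kcal/mol at B3LYP-D3(BJ)/def2-SVP, 12.2 kcal/mol at ωB97X-D/def2-SVP, 15.5 kcal/mol at ωB97X-D/def2-TZVP and 12.9 kcal/mol at ωB97M-V/def2-TZVP.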